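Notes to self on this step: `C[C:4](=[O:8])[N:3](C)[Si:5](C)(C)c1ccco1>>C/[C:4]([O:8][Si:5](C)(C)c1ccco1)=[N:3]\C`.

The forecaster pictured Si5 sliding across the three-atom unit N3, C4, O8 and bound to both ends at once. As drawn, from left to right, this step is a 1,3-shift of a silyl group from nitrogen to oxygen.

Reading the drawing: on the left, Si5 stands on N3, which also carries a methyl group, and C4 carries a methyl group and a double bond to O8. N3 and O8 are both joined to C4, so silicon moves between two neighbours of the same carbon. Si5 keeps its two methyl groups and its furan ring on both sides of the arrow. Si5-O8 forms and Si5-N3 breaks. As drawn, N3-C4 rises to a double bond and C4-O8 drops to a single bond.

Now the forecaster's route to a barrier, which I want on record before any number. The forecaster reasoned that Si5 would become pentacoordinate at the transition state, with the two methyl groups and the furan ring in its other positions. The forecaster argued that the main cost would come from the cramped bridging geometry. It reasoned that a further cost would come from partial loss of delocalization of the N3 lone pair while Si5 was still attached. The forecaster thought silicon would accept a fifth ligand readily. The forecaster argued that the electron-withdrawing furan ring would stabilize the hypervalent silicon and make the migration easier than for a simple trialkylsilyl group. It thought the methyl group on N3 would add a little push toward migration. The forecaster concluded that this balance should fix the height of the barrier.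

Next came the look of the transition state. The forecaster assumed the amide would be only a little more stable than the imidate. It reasoned that two ends this close in energy should give a central transition state. The forecaster expected both bonds to silicon to be partly made at that point. It reasoned that Si5-N3 should be stretched from its normal length and that Si5-O8 should still be elongated. The forecaster judged that Si5-N3 would be slightly longer than Si5-O8 there.

Now the calculation. Energies are given in electronic energy at ωB97M-V/def2-TZVP//B3LYP-D3(BJ)/def2-SVP in the gas phase, unless something else is named, and a barrier is counted from the minimum at the reactant end of the path.

How high is the climb? For this step the calculation gives a barrier in electronic energy above the minimum at the reactant end of the path at ωB97M-V/def2-TZVP//B3LYP-D3(BJ)/def2-SVP in the gas phase that comes to 14.9 kcal/mol. The blind forecast of 24.0 kcal/mol for the barrier in electronic energy above the minimum at the reactant end of the path at ωB97M-V/def2-TZVP//B3LYP-D3(BJ)/def2-SVP in the gas phase was 9.1 kcal/mol too high.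

Between the two ends of the path there is a reaction energy of 4.2 kcal/mol in electronic energy between the minima at the two ends of the path at ωB97M-V/def2-TZVP//B3LYP-D3(BJ)/def2-SVP in the gas phase.

On to the geometry of the saddle point, a true one with a single imaginary frequency of 134i cm-1. The optimised structure has an Si5-O8 distance of 1.96 Å at the transition state, on the way to an Si5-O8 distance of 1.72 Å at the product end of the path. The blind forecast of 2.02 Å for Si5-O8 at the transition state was 0.06 Å too long, which counts as a hit.

On the nitrogen side the path has an Si5-N3 distance of 1.81 Å at the reactant end of the path and an Si5-N3 distance of 2.03 Å at the transition state. The forecast of 2.10 Å for Si5-N3 was 0.07 Å too long, which counts as a hit.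

Lengths alone leave the electronic side open, so bond orders and charges come next. The charges are IAO charges and the bond orders are of Wiberg's kind, in the IAO basis, at B3LYP-D3(BJ)/def2-SVP.

For the two bonds to silicon, the computed structure shows a bond order of 0.42 for Si5-O8 at the transition state and a bond order of 0.46 for Si5-N3. Across the carbon in the middle there are a bond order of 1.52 for N3-C4 and a bond order of 1.31 for C4-O8.

Worth noting the charges on the three atoms in play, each at both points. At the centre of the motion the path has Si5 with a charge of 1.18 e at the reactant end of the path and Si5 with a charge of 1.20 e at the transition state. The nitrogen end has N3 with a charge of -0.43 e at the reactant end of the path and N3 with a charge of -0.36 e at the transition state. The oxygen end has O8 with a charge of -0.50 e at the reactant end of the path and O8 with a charge of -0.53 e at the transition state.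

How far have the two bonds come? Si5-O8 has made 58% of its change in bond order, and Si5-N3 has made 41% of its change in bond order. The motion over the top divides like this: Si5-O8 makes up 56% of the stretching of the two forming and breaking bonds in the imaginary mode, and Si5-N3 makes up 44% of the stretching of the two forming and breaking bonds in the imaginary mode. On average the two forming and breaking bonds stand at 50% of their change in bond order at the transition state, with a synchronicity of 0.83 at the transition state. The blind forecast that the transition state would be central holds: this is a central transition state.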